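I start with the drawings. I have two lactones, `CN(C)C(=O)[C@H:2]1[CH2:5][O:4][C:9]1=O` and `O=[C:9]1[O:4][CH2:5][C@H:2]1OC(F)(F)F`. Each ring has four atoms. The ring runs C2, C5, O4, C9 and back to C2. C9 carries the carbonyl oxygen. C5 is a methylene end. C2 bears the one group that differs: dimethylcarbamoyl in one member, trifluoromethoxy in the other. The dimethylcarbamoyl group joins C2 through its carbonyl carbon. The trifluoromethoxy group joins C2 through its oxygen.

Now the step. I write it out for the dimethylcarbamoyl member: `CN(C)C(=O)[C@H:2]1[CH2:5][O:4][C:9]1=O>>CN(C)C(=O)[CH:2]=[CH2:5].O=[C:9]=[O:4]`. Carbon dioxide leaves and an alkene stays. C2-C9 breaks. C5-O4 breaks. C2-C5 rises to a double bond. O4-C9 rises to a double bond. The group sits on C2, an atom that loses a bond.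

What would one expect from the structures alone? The forecaster reasoned that C2 would take on partial negative character as its bond to C9 stretched. The forecaster pictured the carbonyl of the dimethylcarbamoyl group spreading that charge. It also expected the conjugation of the product to be felt at the transition state. The trifluoromethoxy group was thought to offer neither kind of help. The forecaster judged that its inductive pull would do little for the charge at C2. The forecaster expected the dimethylcarbamoyl member to have the lower barrier, and it guessed a size for the gap.

Unless something else is named, an energy here is an electronic energy at ωB97M-V/def2-TZVP on geometries from B3LYP-D3(BJ)/def2-SVP in the gas phase, and a barrier is counted from the reactant at its lowest located minimum. The blind forecast that the dimethylcarbamoyl member would have the lower barrier holds: the barrier in electronic energy above the reactant at its lowest located minimum at ωB97M-V/def2-TZVP//B3LYP-D3(BJ)/def2-SVP in the gas phase for the dimethylcarbamoyl member, 41.1 kcal/mol, is lower than that for the trifluoromethoxy member, 47.6 kcal/mol. As to the size of the gap, the blind forecast of 4.0 kcal/mol for the gap by which the dimethylcarbamoyl member would lie below the other, both barriers taken in electronic energy above the reactant at its lowest located minimum at ωB97M-V/def2-TZVP//B3LYP-D3(BJ)/def2-SVP in the gas phase, came out 2.5 kcal/mol too small. In the calculation, the barrier in electronic energy above the reactant at its lowest located minimum at ωB97M-V/def2-TZVP//B3LYP-D3(BJ)/def2-SVP in the gas phase of the dimethylcarbamoyl member lies 6.5 kcal/mol below that of the trifluoromethoxy member.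

Next I look at each transition state. Bond orders are Wiberg bond orders in the IAO basis and charges are IAO charges, at B3LYP-D3(BJ)/def2-SVP. The group stands on C2. The bond I ask about now is C2-C9, and then C5-O4. The two members are about the same in the C2-C9 distance, the C5-O4 distance and the charge on O4, all at the transition state. I compare the two breaking bonds within the dimethylcarbamoyl member. At the transition state of the dimethylcarbamoyl member, C2-C9 is less advanced than C5-O4. I make that comparison again for the trifluoromethoxy member. At the transition state of the trifluoromethoxy member, C5-O4 is further along than C2-C9. And where on the path does each saddle point sit? The transition state is central in both members.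

Where does the step end? The reaction energy in electronic energy between the separate, relaxed molecules of the two sides at ωB97M-V/def2-TZVP//B3LYP-D3(BJ)/def2-SVP in the gas phase for the dimethylcarbamoyl member, -8.4 kcal/mol, is higher than that for the trifluoromethoxy member, -16.4 kcal/mol. One check on the barriers remains. The barrier in electronic energy above the reactant at its lowest located minimum at B3LYP-D3(BJ)/def2-SVP in the gas phase for the trifluoromethoxy member, 43.1 kcal/mol, is higher than that for the dimethylcarbamoyl member, 37.5 kcal/mol.

Now the charges on the ring carbons. The transition states put a charge of 0.61 e on C9 at the transition state of the dimethylcarbamoyl member and a charge of 0.59 e on C9 at the transition state of the trifluoromethoxy member. I turn to the carbon that bears the group. The charge on C2 at the transition state of the trifluoromethoxy member, -0.07 e, is more positive than that at the transition state of the dimethylcarbamoyl member, -0.31 e. The methylene end comes next. The charge on C5 at the transition state of the trifluoromethoxy member, -0.08 e, is more negative than that at the transition state of the dimethylcarbamoyl member, -0.02 e.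

Does the charge on C5 go along with the barrier in this pair?

In this pair the lower barrier in electronic energy above the reactant at its lowest located minimum at ωB97M-V/def2-TZVP//B3LYP-D3(BJ)/def2-SVP in the gas phase goes with the less negative charge on C5 at the transition state.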